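Start with what hangs on the ring of `C[C:9]1=[C:6](c2cccc(C(F)(F)F)c2)[CH2:4][O:5][S@:3](=O)[CH2:2]1`: C9 carries a methyl group, and C6 carries an aryl ring with a trifluoromethyl group meta to the point of attachment. C9 and C6 share the one carbon-carbon double bond of the ring. Neither of them bears a hydrogen. The two neighbours on either side are methylene carbons: C2 links C9 to S3, and C4 links C6 to O5. S3 carries a second oxygen, doubly bonded and outside the ring, and it is a stereocentre as drawn. The ring as drawn has six members: four carbons, one oxygen, one sulfur. The whole step: `C[C:9]1=[C:6](c2cccc(C(F)(F)F)c2)[CH2:4][O:5][S@:3](=O)[CH2:2]1>>C[C:9]([C:6](c1cccc(C(F)(F)F)c1)=[CH2:4])=[CH2:2].O=[S:3]=[O:5]`. As drawn, from left to right, this step is a retro-hetero-Diels-Alder loss of sulfur dioxide from a sultine to a diene.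

Two bonds break, C2-S3 and C4-O5, one on each side of the sulfur-oxygen unit, and the ring opens into two molecules. C9-C6 drops to a single bond. C2-C9 rises to a double bond, and so does C6-C4. O5-S3 rises to a double bond as well. At the saddle point the reacting atoms form a ring of six atoms, and the shape is endo. In the diene `[CH2:2]=[C:9](C)[C:6](=[CH2:4])c1cccc(C(F)(F)F)c1`, C9 bears the methyl group and the methylene end C2, while C6 bears the aryl ring and the methylene end C4. In `O=[S:3]=[O:5]`, S3 bears O5 and the second oxygen, both doubly bonded.

In this class one molecule passes through the saddle point; level, geometries and harmonic frequencies: B3LYP-D3(BJ)/def2-SVP; an ideal gas, 298.15 K, 1 atm; barriers count from the reactant at its lowest located minimum. To reach a free energy of activation the electronic barrier is corrected for zero-point energy, for thermal enthalpy and, through minus the temperature times its change, for entropy. The electronic barrier of this step, 17.7 kcal/mol, becomes 16.8 kcal/mol in free energy: the correction amounts to -0.9 kcal/mol. Counted over 324 of the class's steps, the correction has a median of -1.9 kcal/mol; the middle four fifths reach from -2.3 kcal/mol to -1.2 kcal/mol; the step told here lies over that range. To estimate a further step of this class, take 1.9 kcal/mol off its electronic barrier and expect to be within 0.7 kcal/mol, as for at least four in five counted steps. Applied here the rule yields 15.8 kcal/mol, the calculation 16.8 kcal/mol; that leaves 1.0 kcal/mol, which is outside the margin.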